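Look at the board with me and read the step as drawn: `N#C[C:3]1=[CH:7][CH:1]=[CH:9]CC1.O=[N+]([O-])[C:2]#[C:6]C(F)(F)F>>N#C[C@:3]12CC[C@H:9]([CH:1]=[CH:7]1)[C:6](C(F)(F)F)=[C:2]2[N+](=O)[O-]`. What sits on the atoms that react? In the cyclic molecule, C3 carries a cyano group, C9 carries a hydrogen, and each of them has a methylene group as a ring neighbour. In the open-chain molecule, C2 carries a nitro group and C6 a trifluoromethyl group. The step drawn here, read from left to right, is a Diels-Alder reaction with an alkyne as the dienophile.

What are the two molecules, then? The diene is a ring of six carbons. C3, C7, C1 and C9 form its unsaturated stretch, with double bonds between C3 and C7 and between C1 and C9, and two methylene groups close the ring. The alkyne has its triple bond between C2 and C6, with the nitro group at one end and the trifluoromethyl group at the other.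

And the right-hand side? You get one molecule, a bicyclic one. Its two bridgehead carbons, C3 and C9, are linked by three bridges: the two methylene groups, the C7 and C1 pair, and the C6 and C2 pair. Which bonds are new? Two bonds form, C3-C2 and C9-C6. Which are gone? None is lost outright, as each pair of atoms bonded on the left is still bonded on the right. What you do see is a change of bond type. C3-C7 drops to a single bond, and C1-C9 drops to a single bond. C7-C1 rises to a double bond. C2-C6, drawn triple on the left, is drawn double on the right. Both bridgeheads are drawn with a defined configuration.

Both levels are run on one set of geometries, from B3LYP-D3(BJ)/def2-SVP; the comparison is of electronic energies in the gas phase; a reaction energy is the difference between the separate, relaxed molecules of the two sides. This step's reaction energy is -63.6 kcal/mol at B3LYP-D3(BJ)/def2-SVP and -55.1 kcal/mol at B3LYP-D3(BJ)/def2-TZVP; that is a shift of +8.5 kcal/mol. Among the 121 steps counted for this class, the median shift is +5.7 kcal/mol, with eight of ten between +4.9 kcal/mol and +8.3 kcal/mol; among those counted, this step lies over that span. Given a further step of the class, the reaction energy at B3LYP-D3(BJ)/def2-TZVP is estimated as the one at B3LYP-D3(BJ)/def2-SVP plus 5.7 kcal/mol, allowing 2.6 kcal/mol (how far that span reaches from its median); the margin tells how well the one level can stand in for the other in this class, not how accurate either is. This step by the rule: -63.6 kcal/mol plus 5.7 kcal/mol comes to -57.9 kcal/mol; the calculation at B3LYP-D3(BJ)/def2-TZVP has -55.1 kcal/mol; the difference, 2.8 kcal/mol, is outside the margin. B3LYP-D3(BJ)/def2-TZVP puts this step's reaction energy too high: on the same geometries ωB97M-V/def2-TZVP gives -66.4 kcal/mol.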